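Right, let us put the structures on the board and read them before we ask anything of the calculation. Here is the step as drawn: `C[C:1](=[O:6])[N:2](c1cccnc1)[Si:7](C)(C)C>>C/[C:1]([O:6][Si:7](C)(C)C)=[N:2]\c1cccnc1`. On the left, N2 carries three groups: a trimethylsilyl group through Si7, a pyridine ring, and the acetyl carbon C1. That carbon bears a methyl group and the oxygen O6. On the right, the methyl group is still on C1 and the pyridine ring is still on N2, while Si7 is bonded to O6. So the Si7-O6 bond forms, the Si7-N2 bond breaks, N2-C1 rises to a double bond and C1-O6 drops to a single bond.

As drawn, from left to right, this step is a 1,3-shift of a silyl group from nitrogen to oxygen.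

How high is the saddle point between these two ends? Which number do we mean when we say "the barrier", given that one saddle point can be quoted in several ways? And where does the step lead?

We fix our convention now: barriers are counted from the reactant at its lowest located minimum; unless something else is named they are given in electronic energy, in the gas phase, at ωB97M-V/def2-TZVP//B3LYP-D3(BJ)/def2-SVP. The saddle point then comes out with a 15.7 kcal/mol barrier in electronic energy above the reactant at its lowest located minimum at ωB97M-V/def2-TZVP//B3LYP-D3(BJ)/def2-SVP in the gas phase.

Now we go through the kinds of energy, one at a time. Zero-point energy is the vibrational energy that a molecule keeps even in its lowest vibrational state. Adding it, we write down a 15.5 kcal/mol barrier in electronic energy with zero-point energy above the reactant at its lowest located minimum at ωB97M-V/def2-TZVP//B3LYP-D3(BJ)/def2-SVP in the gas phase.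

Enthalpy is next on the board, with a 15.0 kcal/mol barrier in enthalpy above the reactant at its lowest located minimum at ωB97M-V/def2-TZVP//B3LYP-D3(BJ)/def2-SVP in the gas phase. Going from electronic energy to enthalpy at B3LYP-D3(BJ)/def2-SVP in the gas phase moves the barrier, counted from the reactant at its lowest located minimum, by 0.7 kcal/mol, which counts as about the same.

Then comes free energy, where the calculation places a 16.2 kcal/mol barrier in free energy (harmonic, 1 atm) above the reactant at its lowest located minimum at ωB97M-V/def2-TZVP//B3LYP-D3(BJ)/def2-SVP in the gas phase. Giving the low modes their own treatment, we have a 16.0 kcal/mol barrier in free energy (low modes after Grimme, 1 atm) above the reactant at its lowest located minimum at ωB97M-V/def2-TZVP//B3LYP-D3(BJ)/def2-SVP in the gas phase.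

What about the standard state? The harmonic treatment gives a 16.2 kcal/mol barrier in free energy (harmonic, 1 M) above the reactant at its lowest located minimum at ωB97M-V/def2-TZVP//B3LYP-D3(BJ)/def2-SVP in the gas phase. With the low-mode treatment, we arrive at a 16.0 kcal/mol barrier in free energy (low modes after Grimme, 1 M) above the reactant at its lowest located minimum at ωB97M-V/def2-TZVP//B3LYP-D3(BJ)/def2-SVP in the gas phase.

Where does the count begin? One molecule rearranges here, so we have no partners to separate, but the path has its own end on the reactant side, and that end is a starting point in its own right. From there we read a 15.7 kcal/mol barrier in electronic energy above the minimum at the reactant end of the path at ωB97M-V/def2-TZVP//B3LYP-D3(BJ)/def2-SVP in the gas phase.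

Last, we turn to where the step leads.

We find a 1.8 kcal/mol reaction energy in electronic energy between the minima at the two ends of the path at B3LYP-D3(BJ)/def2-SVP in the gas phase.

We also find a 0.4 kcal/mol reaction energy in electronic energy between the minima at the two ends of the path at ωB97M-V/def2-TZVP//B3LYP-D3(BJ)/def2-SVP in the gas phase.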